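`[CH2:7]=[CH2:4].NO[CH2:3][NH2:8]`

What has to be made and broken at C4, C7, C3 and N8 in `[CH2:7]=[CH2:4].NO[CH2:3][NH2:8]>>[CH3:7][CH3:4].[H]/[N:8]=[CH:3]/ON`? The steps of one class all share one pattern of changing bonds between the same elements; in this step two carbon-hydrogen bonds form, a carbon-hydrogen bond breaks, a hydrogen-nitrogen bond breaks, a carbon-nitrogen single bond becomes a double bond and a carbon-carbon double bond becomes a single bond; the members are steps that start from two molecules, taken from a public data set and computed anew. Of a structure only the changing bonds, and which of them have an atom in common, decide on membership; 10 non-hydrogen atoms is the largest member's size.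

Which molecules carry these atoms? One is ethene, with C4 and C7 joined by a double bond and two hydrogens on each carbon. The other is an open chain of four heavy atoms: N8, an amino nitrogen, is bonded to the methylene carbon C3; C3 is bonded to an oxygen, and that oxygen bears a further amino group. H3 is one of the two hydrogens on C3, and H8 is one of the two on N8.

Where does each hydrogen go? H3 passes from C3 to C4: H3-C3 breaks and C4-H3 forms. H8 passes from N8 to C7: H8-N8 breaks and C7-H8 forms. C3-N8 rises to a double bond, and C4-C7 drops to a single bond. At the saddle point the reacting atoms form a ring of six atoms: C4, H3, C3, N8, H8 and C7.

What is new in the products? Ethane now has the former H3 on C4 and the former H8 on C7. The other product is an imine, in which C3 bears one hydrogen and the oxygen, and N8 bears one hydrogen.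

Gas phase, electronic energies, barriers from the separated molecules; the geometries come from B3LYP-D3(BJ)/def2-SVP. From B3LYP/def2-SVP to B3LYP-D3(BJ)/def2-SVP this step's barrier goes from 42.3 kcal/mol to 38.1 kcal/mol: by -4.2 kcal/mol. Its class, 62 steps computed alike, has a median of -5.6 kcal/mol for that change, with eight of ten from -6.9 kcal/mol to -4.6 kcal/mol: this step lies over the upper end of that span. With the median of the class added, the barrier at B3LYP/def2-SVP met the one at B3LYP-D3(BJ)/def2-SVP within 1.3 kcal/mol in eight of ten or more of the counted steps; the same sum and allowance serve for a next step computed alike. Left as it stands, this step's 42.3 kcal/mol at B3LYP/def2-SVP lies 4.2 kcal/mol from its barrier at B3LYP-D3(BJ)/def2-SVP; adding the median gives 36.7 kcal/mol and leaves 1.4 kcal/mol: outside the allowance. This step belongs to the 62 steps counted.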